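`C[Se@@:8](=[O:6])[CH2:2][CH2:7]C(F)(F)F`

The selenium atom Se8 carries a methyl group, the doubly bonded oxygen O6 and the methylene carbon C2, and the next carbon along the chain, C7, bears a trifluoromethyl group and two hydrogens, one of them named H7: `C[Se@@:8](=[O:6])[CH2:2][CH2:7]C(F)(F)F>>C[Se:8][OH:6].FC(F)(F)[CH:7]=[CH2:2]`. As drawn, from left to right, this step is a selenoxide syn elimination.

The reactant `C[Se@@:8](=[O:6])[CH2:2][CH2:7]C(F)(F)F` is a neutral molecule with no formal charges as drawn, and Se8 carries a stereo mark. Its carbon chain runs from Se8 through C2 and C7 to the trifluoromethyl carbon, which holds three fluorine atoms. C2 carries two hydrogens, neither of them labelled. Read along the drawn bonds, the atoms O6, Se8, C2, C7 and H7 make a chain with O6 at one end and H7 at the other. The two ends of that chain are the atoms that become bonded to each other. One bond forms, H7-O6, and two break, H7-C7 and C2-Se8. The single reactant therefore gives two product molecules. In `C[Se:8][OH:6]`, a selenenic acid, Se8-O6 drops to a single bond, and Se8 bears the methyl group and the oxygen, which now holds H7. In the alkene `[CH2:2]=[CH:7]C(F)(F)F`, C7-C2 rises to a double bond, so that C2 is a methylene end and C7 bears the trifluoromethyl group and its remaining hydrogen. The methyl group on Se8 and the trifluoromethyl group on C7 lie outside the list of changing bonds. At the saddle point the reacting atoms O6, H7, C7, C2 and Se8 form a ring of five atoms, and each of the changing bonds is one edge of that ring.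

Both barriers count from the reactant at its lowest located minimum, at B3LYP-D3(BJ)/def2-SVP, with geometries and harmonic frequencies of that level, as an ideal gas at 298.15 K and 1 atm; in this class one molecule passes through the saddle point. From electronic to Gibbs free energy a barrier adds three changes: zero-point energy, thermal enthalpy, and entropy times minus the temperature. In electronic energy 15.7 kcal/mol, in free energy 12.5 kcal/mol: this reaction's correction comes to -3.2 kcal/mol. Over 69 counted reactions of the class: a median of -3.6 kcal/mol, -4.3 kcal/mol to -3.0 kcal/mol for four in five; here it lies inside that range. What to try on a further reaction of the class: take off 3.6 kcal/mol, allow a margin of 0.7 kcal/mol; at least four cases in five stayed inside that. 15.7 kcal/mol less 3.6 kcal/mol leaves 12.1 kcal/mol; computed: 12.5 kcal/mol; the gap, 0.4 kcal/mol, lies inside the margin.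

How often such an estimate holds was counted on some computed cases of the class; for further cases it may hold less often.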